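The bonds to be made and broken are read off `C/[N+:4]([CH2-:8])=[CH:7]/C#N.N#C[C:9]#[CH:5]>>C[N:4]1[CH2:8][C:9](C#N)=[CH:5][C@H:7]1C#N`: C7-C5 and C8-C9 form, and no bond breaks outright. The step drawn here, read from left to right, is a 1,3-dipolar cycloaddition of an azomethine ylide to an alkyne. The ylide `[CH2-:8]/[N+:4](C)=[CH:7]\C#N` is an overall neutral molecule drawn with separated formal charges. N4 carries the positive charge and bears a methyl group, and it is joined to two further carbons: C8 by a single bond and C7 by a double bond. C8 is a methylene end with the negative charge. C7 bears one hydrogen and a cyano group, and the double bond as drawn places that cyano group cis to C8. The reacting ends of the ylide are C8 and C7, both attached to N4. The alkyne `[CH:5]#[C:9]C#N` has its triple bond between C9 and C5. C9 bears a cyano group, and C5 is the terminal carbon with one hydrogen. The two alkyne carbons therefore carry different substituents, and the labels pair them with the ylide ends: the methylene end C8 is joined to the cyano-bearing C9, and the cyano-bearing C7 to the hydrogen-bearing C5. The product `C[N:4]1[CH2:8][C:9](C#N)=[CH:5][C@H:7]1C#N` is a five-membered ring of N4, C8, C9, C5 and C7 with no formal charges. C5-C9, a triple bond in the alkyne, is a double bond in this ring. N4 now bears three single bonds, C7 is a stereocentre with its hydrogen and cyano group, and C5 stands between the two cyano-bearing carbons. Counted from the complex of the two partners: electronic energies, gas phase, geometries from B3LYP-D3(BJ)/def2-SVP throughout. Counted from the separated molecules this step's barrier at B3LYP-D3(BJ)/def2-SVP is negative, -3.3 kcal/mol: the two first bind to a complex 8.9 kcal/mol below them, and the saddle point still lies below where they started; so the barriers here count from that complex. The depth of the complex is no sharp number here: in a double-zeta basis close partners borrow each other's basis functions, and that lowers both the complex and the transition state by a few kcal/mol against the separated molecules. The barrier of this step: 5.6 kcal/mol at B3LYP-D3(BJ)/def2-SVP; 6.3 kcal/mol at ωB97M-V/def2-TZVP; the move, +0.7 kcal/mol. That move has a median of +1.1 kcal/mol in its class (137 steps computed alike) and runs from 0.0 kcal/mol to +1.7 kcal/mol in eight of ten: this step lies inside that span. A next step of this class computed alike: its barrier at B3LYP-D3(BJ)/def2-SVP plus the class's median, give or take 1.1 kcal/mol, is what to expect at ωB97M-V/def2-TZVP: it held in eight of ten or more of these steps. For this step the sum is 6.7 kcal/mol and the barrier at ωB97M-V/def2-TZVP 6.3 kcal/mol: 0.4 kcal/mol apart, within the allowance; taken as it is, the barrier at B3LYP-D3(BJ)/def2-SVP misses that at ωB97M-V/def2-TZVP by 0.7 kcal/mol; this step is one of the 137 steps counted.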